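The reaction `C1CC12[CH:2]=[CH:9][CH:5]=[CH:6]2.FC(F)[CH:7]=[O:4]>>FC(F)[C@H:7]1[C@H:2]2C3(CC3)[C@H:6]([CH:5]=[CH:9]2)[O:4]1` joins the diene `[CH:9]1=[CH:2]C2([CH:6]=[CH:5]1)CC2` to an aldehyde that carries a difluoromethyl group on its carbonyl carbon C7. In the diene, a cyclopropane ring shares one carbon with the five-membered ring, and that shared carbon is bonded to both C2 and C6. Two bonds form: C2-C7 and C6-O4. In the drawn product, C7-O4 drops to a single bond, C2-C9 and C5-C6 drop to single bonds, and C9-C5 rises to a double bond. The second member uses the aldehyde `[O:4]=[CH:7]c1ncco1` instead. Its oxazol-2-yl group is attached through the ring carbon that stands between the ring nitrogen and the ring oxygen. The one change therefore sits directly on C7, an atom that gains a bond, while the diene stays as it is.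

The forecaster reasoned that a group drawing electron density out of the carbonyl would make C7 a better acceptor and give a lower barrier. It reasoned that two fluorines would act by induction alone, with no conjugation in the starting aldehyde to pay back. The oxazol-2-yl ring was thought to be electron-poor too, and the forecaster argued that its conjugation would stabilise the starting aldehyde and be partly lost on the way to the product. The net pull of that ring was expected to be milder than that of the two fluorines. The forecaster expected the difluoromethyl member to have the lower barrier and guessed a size for the gap.

What follows is electronic energy at ωB97M-V/def2-TZVP on geometries from B3LYP-D3(BJ)/def2-SVP in the gas phase, with each barrier counted from the separated molecules, wherever nothing else is named. The blind forecast that the difluoromethyl member would have the lower barrier holds: the barrier in electronic energy above the separated molecules at ωB97M-V/def2-TZVP//B3LYP-D3(BJ)/def2-SVP in the gas phase for the oxazol-2-yl member, 19.5 kcal/mol, is higher than that for the difluoromethyl member, 17.1 kcal/mol. On the size of the gap, the blind forecast of 3.0 kcal/mol for the gap by which the difluoromethyl member would lie below the other, both barriers taken in electronic energy above the separated molecules at ωB97M-V/def2-TZVP//B3LYP-D3(BJ)/def2-SVP in the gas phase, came out 0.6 kcal/mol too large, which counts as a hit. In the calculation, with the oxazol-2-yl ring on C7, the barrier in electronic energy above the separated molecules at ωB97M-V/def2-TZVP//B3LYP-D3(BJ)/def2-SVP in the gas phase of the oxazol-2-yl member lies 2.4 kcal/mol above that of the difluoromethyl member.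

The transition states come next; in each member the reacting atoms form a ring of six atoms, with the exo shape. The bond that C7 itself forms, C2-C7, is the one to examine at the outset. Bond orders are Wiberg bond orders in the IAO basis, at B3LYP-D3(BJ)/def2-SVP. The two members are about the same in the mean share of their change in bond order that the two forming bonds have made and the share of its change in bond order that C2-C7 has made, all at the transition state. The other new bond, C6-O4, closes the ring through the carbonyl oxygen. For this bond, the share of its change in bond order that C6-O4 has made at the transition state of the oxazol-2-yl member, 42%, is larger than that at the transition state of the difluoromethyl member, 34%. Within the difluoromethyl member, at the transition state of the difluoromethyl member, C2-C7 is further along than C6-O4. How evenly the two forming bonds change is the next question, and here the synchronicity at the transition state of the oxazol-2-yl member, 0.87, is larger than that at the transition state of the difluoromethyl member, 0.76. As for the place of the saddle point on the path, the transition state is central in both members.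

The step ends in the products `FC(F)[C@@H]1O[C@H]2C=C[C@@H]1C21CC1` and `C1=C[C@H]2[C@H](c3ncco3)O[C@@H]1C21CC1`. For these end points, the reaction energy in electronic energy between the separate, relaxed molecules of the two sides at ωB97M-V/def2-TZVP//B3LYP-D3(BJ)/def2-SVP in the gas phase for the oxazol-2-yl member, -9.4 kcal/mol, is higher than that for the difluoromethyl member, -14.7 kcal/mol. For a second pair of barriers, the barrier in electronic energy above the separated molecules at B3LYP-D3(BJ)/def2-SVP in the gas phase for the difluoromethyl member, 12.6 kcal/mol, is lower than that for the oxazol-2-yl member, 17.5 kcal/mol.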